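In `CC(=O)[N-:2][N+:4](C)=[CH2:6].O=C[CH:5]=[CH2:7]>>CC(=O)[N:2]1[N:4](C)[CH2:6][C@H:5](C=O)[CH2:7]1`, two new bonds are needed: C6-C5 forms and N2-C7 forms. C6-N4 drops to a single bond, and C5-C7 drops to a single bond. All four changes belong to the same step. One partner is a neutral molecule with two formal charges: N2 bears the negative one and an acetyl group, N4 bears the positive one and a methyl group, and N2 is bonded to N4. N4 is also double-bonded to C6, a methylene carbon. The other partner is a three-carbon chain: C7 is a terminal methylene carbon, double-bonded to C5, and C5 carries a formyl group. The chain N2, N4, C6 has two ends, N2 and C6, and the carbon-carbon double bond of the other partner has two ends, C5 and C7. Each end takes one new neighbour: C6 bonds to C5, and N2 bonds to C7. Three atoms from one molecule and two from the other thus make up the five-membered ring of the product, which runs N2, N4, C6, C5, C7 and back to N2. Two of its ring atoms are nitrogen and three are carbon. C5 has a carbon neighbour on each side in that ring, so the formyl group stands on the ring carbon bonded to neither nitrogen. C6 and C7 are now ring methylene carbons, each bonded to one nitrogen. N2 has three bonds, to the acetyl carbon, to N4 and to C7; N4 has three bonds, to the methyl carbon, to N2 and to C6; neither bears a formal charge in the product. The carbon-oxygen double bonds of the acetyl and formyl groups stay as drawn on both sides of the arrow. C5 is the one stereocentre of the product, drawn with a defined configuration. The computed transition state of this step is exo, with the formyl group s-trans to the C5-C7 double bond. What remains is how high its saddle point stands.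

Energies are electronic, at B3LYP-D3(BJ)/def2-SVP; the barrier is counted from the complex of the two partners; each number in a solvent rests on single points at the gas-phase geometries and is set against the gas phase; 0.5 kcal/mol or less counts as about the same. The calculation gives this step a barrier of 4.7 kcal/mol in the gas phase. Acetonitrile lowers the barrier by 0.8 kcal/mol in the conductor-like model and lowers it by 0.8 kcal/mol in SMD. Toluene lowers the barrier by 0.3 kcal/mol in the conductor-like model and lowers it by 0.5 kcal/mol in SMD: both count as about the same as in the gas phase. In the conductor-like model the barrier comes out about the same in acetonitrile and in toluene: 0.5 kcal/mol apart. By charge is meant the IAO charge. The labelled atoms as drawn are N2, N4, C6, C5 and C7: C6-C5 forms, N2-C7 forms, C6-N4 drops to a single bond and C5-C7 drops to a single bond. The labelled atoms bear 0.17 e less charge, whatever its sign, at the transition state than at the reactant end of the path. In every 100 steps computed alike whose labelled atoms bear over 0.10 e less charge, signs aside, at the transition state, acetonitrile in the conductor-like model lowers the barrier in 31, raises it in 33 and leaves it about the same in 36: this step belongs to the 31 with the lower barrier; in SMD acetonitrile lowers this step's barrier.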